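`CC(=O)OC[C@@H]1[C@@H](C)[C@@:7]2(C)[N:5]=[N:3][C@@H:9]1[N:8]=[N:6]2`

Take nothing on trust, the drawing included. C7 carries a methyl group and C9 a single hydrogen, so the two bridgeheads differ as drawn. Next to C7 stands a ring carbon with a methyl group of its own; next to C9 stands a ring carbon with a methylene group that carries the acetate ester. Each bridgehead is also bonded to two nitrogens: C7 to N5 and N6, C9 to N3 and N8. Three bridges join C7 and C9: N5 with N3, N6 with N8, and the pair of substituted ring carbons. N3-N5 and N6-N8 are both drawn double.

The step as drawn is `CC(=O)OC[C@@H]1[C@@H](C)[C@@:7]2(C)[N:5]=[N:3][C@@H:9]1[N:8]=[N:6]2>>CC(=O)OC[C@@H]1[C@@H](C)[C:7](C)=[N:5][N:3]=[CH:9]1.[N:8]#[N:6]`. As drawn, from left to right, this step is a retro-Diels-Alder loss of dinitrogen from the bicyclic adduct of an azine and an alkene.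

The drawing is plain about the bonds. C7-N6 and N8-C9 break, and N6 and N8 leave as dinitrogen. The remaining ring holds C7, N5, N3, C9 and the two substituted carbons. C7-N5 and C9-N3 rise to double bonds, and N3-N5 drops to a single bond. N6-N8 becomes the triple bond of dinitrogen.

Terms first: barriers are counted from the minimum at the reactant end of the path; unless something else is named they are given in electronic energy, in the gas phase, at B3LYP-D3(BJ)/def2-SVP. Also, by bond order is meant the Wiberg bond order in the IAO basis.

With a methyl group on C7 and a hydrogen on C9, do C7-N6 and N8-C9 really go as a pair, or does one break while the other holds? Along the path C7-N6 and N8-C9 change together. Where, then, does the transition state lie? The transition state lies at 30% of the stretch of the path in which the bonds change. How high does it stand? The calculation finds a 10.1 kcal/mol barrier in electronic energy above the minimum at the reactant end of the path at B3LYP-D3(BJ)/def2-SVP in the gas phase. Beside it stands a 13.0 kcal/mol barrier in electronic energy above the minimum at the reactant end of the path at ωB97M-V/def2-TZVP//B3LYP-D3(BJ)/def2-SVP in the gas phase.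

Is either bond ahead at that saddle point, C7-N6 or N8-C9? At the transition state, C7-N6 and N8-C9 are about equally far along. And how far have the two gone, judged by bond order? The two breaking bonds have made 43% of their change in bond order at the transition state, on average: by that measure (under 40% early, over 60% late) it is central; where it lies on the way, in per cent of the stretch, is another measure.

Past the saddle point, what still ties N6 to C7 and N8 to C9? 48% into the stretch of the path in which the bonds change, the electronic energy at B3LYP-D3(BJ)/def2-SVP in the gas phase stands at 5.2 kcal/mol above the minimum at the reactant end of the path; C7-N6 is 1.99 Å long (bond order 0.31), N8-C9 is 1.99 Å long (0.32). Stay with N6 and N8. What is left of C7-N6 and N8-C9 at the close of the stretch? 97% into that stretch the energy stands at -17.7 kcal/mol; C7-N6 is 2.42 Å long (bond order 0.06), N8-C9 is 2.48 Å long (0.06).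

Note that the point at 97% of that stretch is not the path's end: its energy stands 13.9 kcal/mol above the minimum at the product end of the path. The calculation gives a reaction energy of -31.6 kcal/mol in electronic energy between the minima at the two ends of the path at B3LYP-D3(BJ)/def2-SVP in the gas phase.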